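Two bonds have to be made in `Cl[C:9]#[N+:5][N-:3]c1ccccc1.N#CC[N:8]=[CH2:6]>>N#CC[N:8]1[C:9](Cl)=[N:5][N:3](c2ccccc2)[CH2:6]1`: C9-N8 and N3-C6. The step drawn here, read from left to right, is a 1,3-dipolar cycloaddition of a nitrile imine to an imine.

Trust nothing that has not been read off the drawing, so read it atom by atom. On the left, C9 carries the chlorine and is drawn with a triple bond to N5. N5 bears the formal plus charge and is joined to N3, which bears the formal minus charge and the phenyl ring. In the partner, N8 carries the chain that ends in the cyano group, and N8 is drawn with a double bond to the methylene carbon C6. On the right, the formal charges are gone. C9 keeps its chlorine and N3 keeps its phenyl ring. The product as drawn holds a ring of five atoms. Check the closure: N8 is joined to C9 and to C6, and N3 is joined to C6 and to N5. C9-N5 is drawn double there, where the left side has it triple. N8-C6 drops to a single bond. That much the drawing demands; it says nothing of energy, of distance or of the route, and for those there is only the calculation.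

The terms come next. Energies are given in electronic energy at B3LYP-D3(BJ)/def2-SVP in the gas phase, unless something else is named, and a barrier is counted from the complex of the two partners. By bond order is meant the Wiberg bond order in the IAO basis, by charge the IAO charge.

How far apart do C9 and N8 stand, and N3 and C6, close to the start of the stretch? 1% into the stretch of the path in which the bonds change, the electronic energy at B3LYP-D3(BJ)/def2-SVP in the gas phase stands at 4.0 kcal/mol above the complex of the two partners; C9-N8 is 2.67 Å long (bond order 0.05), N3-C6 is 2.67 Å long (0.06).

C9 and N3 are the atoms on the left that take the new bonds; N8 and C6 are the atoms of the partner.

Where does the transition state lie? The transition state comes at 30% of the stretch of the path in which the bonds change.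

How high does it stand? The calculation gives a barrier of 6.3 kcal/mol in electronic energy above the complex of the two partners at B3LYP-D3(BJ)/def2-SVP in the gas phase, and a barrier of 9.1 kcal/mol in electronic energy above the complex of the two partners at ωB97M-V/def2-TZVP//B3LYP-D3(BJ)/def2-SVP in the gas phase.

How far have the bond changes come at that saddle point? Judged by how far the bond changes have come at the transition state, 19% on average (under 40% early, over 60% late), the transition state is early; the per cent of the stretch says where it lies on the way, which is another measure. The path runs in one stage.

What do C9-N8 and N3-C6 look like further along the stretch? 49% into the stretch of the path in which the bonds change, the electronic energy at B3LYP-D3(BJ)/def2-SVP in the gas phase stands at 0.9 kcal/mol above the complex of the two partners; C9-N8 is 1.84 Å long (bond order 0.60), N3-C6 is 2.23 Å long (0.38).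

Still, at 49% of that stretch the path is not yet at its end: the energy there lies 58.2 kcal/mol above the minimum at the product end of the path. The step has a reaction energy in electronic energy between the minima at the two ends of the path at B3LYP-D3(BJ)/def2-SVP in the gas phase that comes to -57.3 kcal/mol.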